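What happens to the bonds when this oxygen-bridged bicycle splits into two molecules, and how high is the barrier?

Start with what sits on the reacting atoms in the step as drawn: `N#Cc1ccc([C:8]2=[CH:9][C@H:2]3O[C@@H:7]2[CH:1]=[CH:5]3)cc1>>N#Cc1ccc(-[c:8]2[cH:9][cH:2]o[cH:7]2)cc1.[CH:5]#[CH:1]`. C8 carries a phenyl ring whose para position holds a cyano group, while C9, C2, C7, C1 and C5 each carry one hydrogen and no other substituent. As drawn, from left to right, this step is a retro-Diels-Alder loss of an alkyne from a 7-oxanorbornadiene to a furan.

Now take the reactant apart by eye. C2 and C7 are the two bridgehead atoms, and three bridges join them. One is the oxygen atom alone. One runs C2, C9, C8, C7 and holds the drawn double bond between C9 and C8, with the aryl group on C8 right beside bridgehead C7. The third runs C2, C5, C1, C7 and holds the drawn double bond between C1 and C5, and it carries nothing beyond its two hydrogens. The skeleton contains two five-membered rings that each include the oxygen, and one six-membered carbon ring made of C2, C9, C8, C7, C1 and C5.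

Two bonds break in this step: C2-C5 and C7-C1. These are the two single bonds that tie the unsubstituted bridge to the bridgeheads. The oxygen keeps its bonds to C2 and C7, and no bond forms between atoms that were unbonded. C1 and C5 end up in acetylene, `[CH:5]#[CH:1]`, each with its hydrogen, and C1-C5 becomes a triple bond. The other product is a furan, `N#Cc1ccc(-[c:8]2[cH:9][cH:2]o[cH:7]2)cc1`: its ring is the oxygen, C2, C9, C8 and C7, in which C2-C9 and C8-C7 gain double-bond character and C9-C8 drops to a single bond. C2, C7 and C9 each keep a hydrogen, and C8 keeps the aryl group, at a furan carbon one atom removed from the oxygen.

Both barriers count from the reactant at its lowest located minimum, at B3LYP-D3(BJ)/def2-SVP in the gas phase, with geometries and harmonic frequencies of that level; in this class one molecule passes through the saddle point. Vibrations keep half a quantum each even at absolute zero: the zero-point energy; its change on the way to the saddle point goes into the barrier. This reaction's barrier: 36.8 kcal/mol in electronic energy, 33.6 kcal/mol with zero-point energy; the correction is -3.2 kcal/mol. 196 reactions of the class are counted: their median correction is -2.9 kcal/mol, and four of five run from -3.4 kcal/mol to -2.3 kcal/mol. What to try on a further reaction of the class: take off 2.9 kcal/mol, allow a margin of 0.6 kcal/mol; at least four cases in five stayed inside that. Here: 33.9 kcal/mol with the median correction, 33.6 kcal/mol by the calculation: 0.3 kcal/mol apart, inside the margin.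

How often such an estimate holds was counted on some computed cases of the class; for further cases it may hold less often.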